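Let us stand at the reactant end, where every bond is still as drawn. On the left of the board we have the formamide `C[NH:10][CH:8]=[O:2]`, with the carbonyl carbon C8 carrying O2 and the methylamino nitrogen N10. Beside it is `[H]/N=[CH:5]/[O:4][NH2:7]`, where the imine carbon C5 is tied through O4 to N7, and N7 carries H7. On the right of the board we want `[H]/N=[CH:5]/[CH:8]([OH:2])[NH:10]C` and the small fragment `[O:4]=[NH:7]`.

We read the bookkeeping straight off the drawings. C8-C5 forms, and that joins the two carbon ends. O2-H7 forms, and that turns the carbonyl oxygen into a hydroxyl group. C5-O4 breaks, and that releases the oxygen from the imine carbon. N7-H7 breaks, and the hydrogen leaves the nitrogen. Two bonds form and two break. O4 and N7 stay joined and leave as the small product, in which N7-O4 rises to a double bond. On the other side, C8-O2 drops to a single bond. If we trace C8, C5, O4, N7, H7 and O2 with the marker, we go round a loop of six atoms, and N10 hangs outside it on C8.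

That leaves us with questions for the path itself. Where do the four changing bonds stand near the start of the stretch? Where on the path does the transition state lie? How high is it? And do the loss of the hydrogen from N7 and the joining of the two carbons go together or one after the other?

Two conventions go on the board now: by bond order is meant the Wiberg bond order in the IAO basis, by charge the IAO charge, and energies are given in electronic energy at B3LYP-D3(BJ)/def2-SVP in the gas phase, unless something else is named, and a barrier is counted from the complex of the two partners.

We look at the two carbons and at H7 between its nitrogen and the carbonyl oxygen. In the calculation, at 4% of the stretch of the path in which the bonds change the electronic energy at B3LYP-D3(BJ)/def2-SVP in the gas phase is 24.3 kcal/mol above the complex of the two partners, with C8-C5 at 2.33 Å (bond order 0.05), O2-H7 at 1.65 Å (0.09), C5-O4 at 1.47 Å (0.99), N7-H7 at 1.03 Å (0.82).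

Now we walk on along the path, and we keep our eyes on the same four contacts: the gap between the carbons, the hydrogen between N7 and O2, and the link from C5 to O4. The place to stop is the top of the profile, and the transition state comes at 60% of the stretch of the path in which the bonds change. There, at 60% of the stretch of the path in which the bonds change the electronic energy at B3LYP-D3(BJ)/def2-SVP in the gas phase is 80.1 kcal/mol above the complex of the two partners, with C8-C5 at 1.90 Å (bond order 0.51), O2-H7 at 1.12 Å (0.51), C5-O4 at 1.89 Å (0.41), N7-H7 at 1.34 Å (0.38).

The height of that top is the next question. Read as an activation energy, the optimised saddle point stands for an 80.1 kcal/mol barrier in electronic energy above the complex of the two partners at B3LYP-D3(BJ)/def2-SVP in the gas phase. On the same geometries the second functional gives a 92.2 kcal/mol barrier in electronic energy above the complex of the two partners at ωB97M-V/def2-TZVP//B3LYP-D3(BJ)/def2-SVP in the gas phase.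

One question is still open on the board, the one about the hydrogen leaving its nitrogen and the carbons joining. Followed point by point, along the path N7-H7 and C8-C5 change together.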